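`[H]/[N:7]=[CH:8]/O.N[CH:2]=[O:1]`

A hydroxyl group sits on C8 and an amino group on C2, and each of these two carbons also bears one hydrogen, in the reaction `[H]/[N:7]=[CH:8]/O.N[CH:2]=[O:1]>>N[CH:2]1[O:1][CH:8](O)[NH:7]1`. In this step, as in every member of its class, a carbon-nitrogen bond forms, a carbon-oxygen bond forms, a carbon-nitrogen double bond becomes a single bond and a carbon-oxygen double bond becomes a single bond; the members are steps that start from two molecules, all from a public data set and recomputed here. The sorting looks at the changing bonds and at which of them share an atom, at nothing beyond in the molecules; the members hold up to 9 non-hydrogen atoms.

What are the two molecules? The molecule `N[CH:2]=[O:1]` is formamide, in which C2 is double-bonded to O1, and O1 bears nothing else. The molecule `[H]/[N:7]=[CH:8]/O` is formimidic acid, in which C8 is double-bonded to N7, and N7 bears one hydrogen.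

Which bonds change, and between which atoms? Each new bond joins the double-bonded carbon of one molecule to the double-bonded heteroatom of the other: C2-N7 forms, and O1-C8 forms. In the same step C2-O1 drops to a single bond, and C8-N7 drops to a single bond.

What shape do the reacting atoms take at the saddle point? There the four reacting atoms form a ring of four atoms.

What is new in the product? The molecule `N[CH:2]1[NH:7][CH:8](O)[O:1]1` holds a four-membered ring in which each carbon stands between O1 and N7. C2 now bears the ring oxygen and the ring nitrogen beside its amino group and hydrogen, and C8 bears the same two ring atoms beside its hydroxyl group and hydrogen.

In this class two molecules meet at the saddle point; level, geometries and harmonic frequencies: B3LYP-D3(BJ)/def2-SVP; ideal gases, 298.15 K, 1 atm each; barriers count from the separated molecules. A free energy of activation holds more than the electronic barrier: the changes in zero-point energy and thermal enthalpy, and the entropy change times minus the temperature. In free energy the barrier of this step reads 59.1 kcal/mol, in electronic energy 45.9 kcal/mol: they differ by the correction, +13.2 kcal/mol. The entropy term alone comes to +12.9 kcal/mol: at the saddle point two molecules move as one unit, and free motion has turned into vibration. In the 46 steps counted for this class the median correction is +14.1 kcal/mol, four in five from +12.8 kcal/mol to +15.1 kcal/mol; this step's correction lies inside that range. Adding 14.1 kcal/mol to the electronic barrier of each of these steps gave the one in free energy to within 1.3 kcal/mol in at least four cases in five: the margin to keep. For this step the sum is 60.0 kcal/mol, the computed barrier 59.1 kcal/mol: a gap of 0.9 kcal/mol, inside the margin.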